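Take the bonds to be made and broken in `N#[C:3][CH2:5][NH:7][N:4]=O>>[NH:7]=[CH2:5].N#[C:3][N:4]=O`: N4-C3 has to form, and C5-C3 and N7-N4 have to break. What is called its class here: steps of two public data sets, computed anew, whose bonds form, break and change in order between the same elements and in the same pattern as this one's.

What do you have on the left? One open chain, `N#[C:3][CH2:5][NH:7][N:4]=O`, with no ring anywhere in it. Read it from the cyano group. Its carbon, C3, carries a triple bond to a nitrogen with no label of its own, and that triple bond stands as drawn on both sides of the arrow. C3 is bonded to the methylene carbon C5, which carries two hydrogens. C5 is bonded to N7, which carries one hydrogen, and N7 is bonded to N4. N4 ends the chain as a nitroso nitrogen, with a double bond to an oxygen that also stands on both sides of the arrow.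

How many molecules come out? Two, from one. Cut C5-C3 and N7-N4 and the chain falls into three fragments: the cyano group, the C5 and N7 unit in the middle, and the nitroso group. The two outer fragments are the ones that N4-C3 joins. Does any hydrogen change its atom? None does. At the saddle point the reacting atoms C3, C5, N7 and N4 form a ring of four atoms.

And what is new on the right? C5-N7 rises to a double bond, which gives methanimine, `C=N`. The new bond N4-C3 gives nitrosyl cyanide, `N#[C:3][N:4]=O`, where N4 now bears the cyano group as well as its oxygen.

Counted from the minimum at the reactant end of the path: electronic energies, gas phase, geometries from B3LYP-D3(BJ)/def2-SVP throughout. -1.0 kcal/mol: by so much this step's barrier moves from M06-2X/def2-TZVP, 70.8 kcal/mol, to ωB97M-V/def2-TZVP, 69.8 kcal/mol. Of its class 48 steps are computed alike: for them that move has a median of -1.0 kcal/mol, and eight of ten lie between -1.9 kcal/mol and 0.0 kcal/mol: this step lies inside that span. What to allow for on a next step of this class computed alike: 1.0 kcal/mol around the barrier at M06-2X/def2-TZVP with the class's median added, as in eight of ten or more of these steps. For this step too the sum came within the allowance: 69.8 kcal/mol, 0.0 kcal/mol from its barrier at ωB97M-V/def2-TZVP; taken as it is, the barrier at M06-2X/def2-TZVP misses that at ωB97M-V/def2-TZVP by 1.0 kcal/mol; this step is one of the 48 steps counted.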